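The pyridine ring of `FC(F)c1cccc[n:2]1` carries a difluoromethyl group on the ring carbon next to its nitrogen, N2, and N2 has no formal charge. The partner, `[O:9]=[C:4]([O:3][OH:6])C1CC1`, is a peracid whose carbonyl carbon C4 bears a cyclopropyl group. Its carbonyl oxygen is O9, double-bonded to C4; the peroxy unit consists of O3, singly bonded to C4, and the terminal oxygen O6, which carries the hydrogen H6. As drawn, the step reads `FC(F)c1cccc[n:2]1.C1CC1[C:4](=[O:9])[O:3][OH:6]>>FC(F)c1cccc[n+:2]1[O-:6].C1CC1[C:4]([OH:9])=[O:3]`. As drawn, from left to right, this step is an oxidation of a pyridine at nitrogen to its N-oxide by a peracid. The product side also holds two molecules. One is `FC(F)c1cccc[n+:2]1[O-:6]`, in which N2 has a formal positive charge and O6 a formal negative charge. The other is `C1CC1[C:4]([OH:9])=[O:3]`, cyclopropanecarboxylic acid. Two bonds are new on this side. N2-O6 forms between the ring nitrogen and the terminal peroxy oxygen, and H6-O9 forms at the oxygen that was the carbonyl oxygen of the peracid, making O9 a hydroxyl oxygen. Two bonds are gone: O6-O3, the peroxide link, breaks, and O6-H6 breaks as well. Between the carbon and its two oxygens, C4-O9 drops to a single bond and O3-C4 rises to a double bond. O3, a peroxy oxygen in the peracid, is the carbonyl oxygen of the acid. O6 carries no hydrogen on the product side, and its one bond is the one to N2. The geometries, the harmonic frequencies and the energies all come from one level, B3LYP-D3(BJ)/def2-SVP in the gas phase; both reaction energies are differences between the separate, relaxed molecules of the two sides, product side less reactant side; throughout this class two molecules become two others; each species counts as an ideal gas at 1 atm, 298.15 K; what is called the entropy term is minus the temperature times the change of entropy: plus where entropy is lost, minus where it is gained. The electronic reaction energy of this step, -25.1 kcal/mol, becomes -23.6 kcal/mol in free energy: the correction amounts to +1.5 kcal/mol. By itself the entropy term is +1.0 kcal/mol: no molecule is gained or lost, so almost none of the free motion becomes vibration, or vibration free motion; the rest of the correction, +0.5 kcal/mol, is zero-point energy and thermal enthalpy. Across all classes, over 2,488 computed steps in which two molecules become two others (none larger than 24 non-hydrogen atoms), the correction has a median of +1.9 kcal/mol, and four in five lie between -0.1 kcal/mol and +3.9 kcal/mol; without a class to go by, the rule by the count of molecules gives the estimate: the electronic reaction energy itself, with a margin of 3.9 kcal/mol. A step run backwards has the opposite correction, though, so that estimate holds only for steps like those counted. Among 58 counted steps of this class the median correction is +1.0 kcal/mol; +0.8 kcal/mol to +1.7 kcal/mol holds four in five; this step lies inside that range. For a further step of the class: add 1.0 kcal/mol to its electronic reaction energy to obtain the one in free energy; margin 0.7 kcal/mol, which is that range's greatest distance from the median and holds at least four in five of the counted corrections; both margins are on the correction between the two kinds of energy, neither on the level's own error; this class's margin exceeds half of its median correction (0.7 kcal/mol against 1.0 kcal/mol): four in five counted steps are corrected the same way, by anything from +0.8 kcal/mol to +1.7 kcal/mol, so the class's rule gives the sign rather than the amount. Worked on this step, the rule by the count of molecules keeps -25.1 kcal/mol; the calculation has -23.6 kcal/mol; the two lie 1.5 kcal/mol apart, inside the count's margin of 3.9 kcal/mol. By the class's median, -25.1 kcal/mol plus 1.0 kcal/mol, the estimate for this step is -24.1 kcal/mol: a gap of 0.5 kcal/mol to the computed -23.6 kcal/mol, inside the class's margin of 0.7 kcal/mol; the nearer estimate is the class's.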